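On seeing `COC(=O)[CH:5]=[N+:6]=[N-:8].c1ccc([C:1]#[CH:4])nc1>>COC(=O)[C@H:5]1[N:6]=[N:8][CH:4]=[C:1]1c1ccccn1` the forecaster thought of a diazo compound closing a ring onto an alkyne. The step drawn here, read from left to right, is a 1,3-dipolar cycloaddition of a diazo compound to an alkyne. Partner A is `COC(=O)[CH:5]=[N+:6]=[N-:8]`, which bears C5, N6 and N8, and partner B is `[CH:4]#[C:1]c1ccccn1`, which bears C1 and C4.

Read the drawing with me before we go on. C5 carries the ester group and one hydrogen, and C1 carries the pyridine ring, joined through the ring carbon next to the ring nitrogen. C4 is the open end of the triple bond, with its one hydrogen. What must happen to reach the product? Two bonds form, C5-C1 and N8-C4. C5-N6 drops to a single bond, and C1-C4 drops to a double bond. You can trace the new ring of five atoms yourself: C5, N6, N8, C4, C1, and back to C5.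

How high should such a climb be? The forecaster reasoned that the ester group would draw electron density away from the diazo part and make C5 a weaker nucleophile. It reasoned that the pyridine ring would also draw density from the alkyne. The forecaster concluded that the two partners would be mismatched. It also judged that joining C5 to the substituted carbon C1 would be the less favourable orientation and would add a cost. The forecaster concluded that both points would push the barrier up.

What about the two new bonds at the saddle point? The forecaster reasoned that C5-C1 would be further along, since it should grow from the nucleophilic diazo carbon. It thought that N8 would be the weaker nucleophile and that C4 would be only weakly polarized. So N8-C4 was expected to be the longer of the two. And the look of the whole structure? The forecaster pictured both bonds as stretched yet appreciably formed, and it expected a transition state in the middle of the path.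

Now turn to the calculation, and let us fix the ground: what follows is free energy (low modes after Grimme, 1 atm) at ωB97X-D/def2-TZVP on geometries from B3LYP-D3(BJ)/def2-SVP in the gas phase, with each barrier counted from the complex of the two partners, wherever nothing else is named.

Begin with the price of bending the two molecules into shape. The electronic distortion energy of partner A at B3LYP-D3(BJ)/def2-SVP in the gas phase, 21.4 kcal/mol, is larger than that of partner B, 10.5 kcal/mol. What comes back once they touch? The 21.4 kcal/mol of electronic energy to distort partner A, the 10.5 kcal/mol of electronic energy to distort partner B and the electronic interaction energy of -19.3 kcal/mol between them add up to the barrier of 12.6 kcal/mol in electronic energy above the separated molecules at B3LYP-D3(BJ)/def2-SVP in the gas phase. How high is the barrier, then? The step faces a barrier of 26.9 kcal/mol at ωB97X-D/def2-TZVP//B3LYP-D3(BJ)/def2-SVP in the gas phase, in free energy (low modes after Grimme, 1 atm), above the complex of the two partners. The blind forecast of 24.0 kcal/mol for the barrier in free energy (low modes after Grimme, 1 atm) above the complex of the two partners at ωB97X-D/def2-TZVP//B3LYP-D3(BJ)/def2-SVP in the gas phase proved 2.9 kcal/mol too low. Past the saddle point the step ends with a -38.4 kcal/mol reaction energy at ωB97X-D/def2-TZVP//B3LYP-D3(BJ)/def2-SVP in the gas phase, in free energy (low modes after Grimme, 1 atm), between the minima at the two ends of the path.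

Now the geometry. What do the new bonds measure at the saddle point? The optimised structure has a C5-C1 distance of 2.22 Å at the transition state. The forecast of 2.25 Å for C5-C1 proved 0.03 Å too long, which counts as a hit. On the nitrogen side it has an N8-C4 distance of 2.19 Å. The forecast of 2.45 Å for N8-C4 proved 0.26 Å too long. How do those distances sit beside the finished ring? The calculation has a C5-C1 distance of 1.49 Å at the product end of the path and an N8-C4 distance of 1.42 Å.

How far have the bonds come, then? To say that you need a measure: the bond orders are of Wiberg's kind, in the IAO basis and the charges are IAO charges, at B3LYP-D3(BJ)/def2-SVP. The bond order of C5-C1 at the transition state, 0.30, and that of N8-C4, 0.32, are about the same. Among the bonds already in place, the saddle point has C5-N6 with a bond order of 1.26 at the transition state, C1-C4 with a bond order of 2.47 and N6-N8 with a bond order of 2.30. The two forming bonds have made 29% of their change in bond order on average. The calculation also reports a synchronicity of 0.98 at the transition state. Along the path the bonds change in one stage. The blind forecast that the transition state would be central does not hold: the saddle point is early.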